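Let us stand at the board with what the forecaster had: the two structures, the bonds that change, the level and the medium. It had no number from the calculation, and neither do we yet. We write down the reaction as drawn: `[H]/[O+:3]=[C-:8]/[OH:1].CC(O)C[CH2:2]O>>CC(O)C[CH:2](O)[CH:8]([OH:1])[OH:3]`. Partner A is `[H]/[O+:3]=[C-:8]/[OH:1]`, which bears O1, O3 and C8, and partner B is `CC(O)C[CH2:2]O`, which bears C2 and H2.

We read the drawing slowly. C8 carries O1 and O3 and nothing else, with a formal negative charge on C8 and a formal positive charge on O3. Each of the two oxygens bears a hydrogen. In partner B, C2 carries a hydroxyl group and H2, and a methylene carbon links C2 to the carbon with the second hydroxyl group. In the product, C8 carries the former H2, C2, O1 and O3. So C8-H2 and C8-C2 form, C2-H2 breaks, and C8-O3 drops to a single bond. The three atoms C2, H2 and C8 form the ring of the transition state.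

Now we follow the forecaster. The forecaster reasoned that this would be the insertion of a singlet carbene into a carbon-hydrogen bond. It reasoned that the lone pairs of the two oxygens would feed the empty orbital on C8. The forecaster judged that C8 would then be reluctant to attack a carbon-hydrogen bond. A carbene held so firmly should lie low on the reactant side and should reach its transition state late. It expected C2-H2 to be stretched a long way by then and H2 to be close to its final distance from C8. The forecaster guessed one value for the barrier above the weakly bound complex, and it guessed one length for each of those two bonds.

Now we open the calculation. Its saddle point has a single imaginary frequency of 1014i cm-1, and the path runs in one stage. We begin with the bond that breaks, which goes from C2-H2 measuring 1.10 Å at the reactant end of the path to C2-H2 measuring 1.76 Å at the transition state. The forecast of 1.38 Å for C2-H2 was 0.38 Å too short. The new bond to the same hydrogen comes next, with C8-H2 measuring 1.13 Å. The forecast of 1.30 Å for C8-H2 was 0.17 Å too long. The finished bond has C8-H2 measuring 1.11 Å at the product end of the path. For the carbon-carbon bond, the optimised structure has C8-C2 measuring 2.50 Å at the transition state, and then C8-C2 measuring 1.54 Å at the product end of the path.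

Which atoms carry the motion through the saddle point? C2-H2 makes up 93% of the stretching of the three forming and breaking bonds in the imaginary mode. Beside it, C8-H2 makes up 6% of the stretching of the three forming and breaking bonds in the imaginary mode, and C8-C2 makes up 1% of the stretching of the three forming and breaking bonds in the imaginary mode.

How far has each bond come? Bond orders are Wiberg bond orders in the IAO basis, at B3LYP-D3(BJ)/def2-SVP. In the calculation we read a bond order of 0.79 for C8-H2 at the transition state, a bond order of 0.46 for C8-C2 and a bond order of 0.13 for C2-H2. The two oxygens on C8 have a bond order of 1.21 for C8-O3 and a bond order of 1.17 for C8-O1. C8-H2 has covered 86% of the way to its product bond order, and C2-H2 has covered 86% of the way to its product bond order. C8-C2 has covered 47% of the way to its product bond order. The three forming and breaking bonds have made 73% of their change in bond order on average, and we note a synchronicity of 0.82 at the transition state. The blind forecast that the transition state would be late holds: the transition state is late.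

We turn to energies, and we fix one convention for the board: the level is M06-2X/def2-TZVP//B3LYP-D3(BJ)/def2-SVP in the gas phase and the energies are given in electronic energy, unless something else is named; a barrier is counted from the complex of the two partners. On the frontier orbitals, the gap from the HOMO of partner B to the LUMO of partner A at B3LYP-D3(BJ)/def2-SVP, 6.8 eV, is smaller than the gap from the HOMO of partner A to the LUMO of partner B at B3LYP-D3(BJ)/def2-SVP, 7.4 eV. The whole step comes with a -33.8 kcal/mol reaction energy in electronic energy between the minima at the two ends of the path at M06-2X/def2-TZVP//B3LYP-D3(BJ)/def2-SVP in the gas phase.

What does it cost the two partners to take up their shapes at the saddle point? The electronic distortion energy of partner B at B3LYP-D3(BJ)/def2-SVP in the gas phase, 63.7 kcal/mol, is larger than that of partner A, 6.4 kcal/mol. Set against that cost stands an electronic interaction energy of -45.8 kcal/mol between the two distorted partners at the transition state at B3LYP-D3(BJ)/def2-SVP in the gas phase.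

That leaves one question for the board: how high is the climb from the complex of the two partners, at each level we have? The barrier in electronic energy above the complex of the two partners in the gas phase, always with the saddle point and the minima on both sides as optimised at B3LYP-D3(BJ)/def2-SVP, comes to 40.2 kcal/mol at B3LYP-D3(BJ)/def2-SVP, 50.5 kcal/mol at ωB97M-V/def2-TZVP and 48.5 kcal/mol at M06-2X/def2-TZVP. The blind forecast of 32.0 kcal/mol for the barrier in electronic energy above the complex of the two partners at M06-2X/def2-TZVP//B3LYP-D3(BJ)/def2-SVP in the gas phase was 16.5 kcal/mol too low.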